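I start with what the forecaster could see. It had the structures, the bonds that change, the level, the medium and the question. It had no number from the calculation. I take the same view and look at the step as drawn: `COC(=O)[C:1]1=[C:7](C)[CH2:5][C:9](=O)[O:6][CH2:8]1>>COC(=O)[C:1]([C:7](C)=[CH2:5])=[CH2:8].O=[C:9]=[O:6]`.

The step drawn here, read from left to right, is a retro-hetero-Diels-Alder loss of carbon dioxide from a 3,6-dihydro-2-pyranone to a diene.

I read the ring atom by atom. It has six atoms: C1, C7, C5, C9, O6 and C8. C1 carries the ester group. C7 carries the methyl group. C9 carries the carbonyl oxygen. C1 and C7 share the ring double bond. Now the bookkeeping, one bond at a time. C5-C9 breaks. C8-O6 breaks. C5-C7 rises to a double bond. C1-C8 rises to a double bond. O6-C9 rises to a double bond. C7-C1 drops to a single bond. The diene left behind is `C=C(C)C(=C)C(=O)OC`, and the small fragment is `O=C=O`. That settles what is drawn.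

Now I follow the forecaster through its reasoning. The forecaster pictured a single cycloreversion with both bonds cleaving in the same event. The forecaster reasoned that the ester on C1 would withdraw electron density and disfavour cationic character at C8. The forecaster concluded that the carbon-oxygen cleavage should lag behind the carbon-carbon cleavage. The forecaster reasoned that C5-C9 should be the easier bond to break, since that would give an allylic-type fragment stabilized through C7 and C1. The carbonyl at C9 was thought to be poised to become linear carbon dioxide. From all this, C5-C9 should be stretched considerably at the transition state, and C8-O6 should be stretched less. The forecaster argued that both single bonds must be largely broken before the new pi bonds would compensate. The forecaster judged that this cost would set the barrier. With both bonds partly broken and the diene only partly formed, the transition state should sit centrally along the path.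

I have the reasoning in hand, so I turn to the numbers, one question at a time.

Energies come before geometry. What follows is electronic energy at ωB97M-V/def2-TZVP on geometries from B3LYP-D3(BJ)/def2-SVP in the gas phase wherever nothing else is named, with each barrier counted from the minimum at the reactant end of the path. For the balance of the step I note a reaction energy of 2.4 kcal/mol in electronic energy between the minima at the two ends of the path at ωB97M-V/def2-TZVP//B3LYP-D3(BJ)/def2-SVP in the gas phase. The climb itself comes to a barrier of 44.1 kcal/mol in electronic energy above the minimum at the reactant end of the path at ωB97M-V/def2-TZVP//B3LYP-D3(BJ)/def2-SVP in the gas phase. The blind forecast of 42.0 kcal/mol for the barrier in electronic energy above the minimum at the reactant end of the path at ωB97M-V/def2-TZVP//B3LYP-D3(BJ)/def2-SVP in the gas phase came out 2.1 kcal/mol too low.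

Next I take the carbon-carbon bond. The calculation has C5-C9 measuring 1.52 Å at the reactant end of the path, then C5-C9 measuring 1.82 Å at the transition state. The forecast of 2.25 Å for C5-C9 came out 0.43 Å too long.

The carbon-oxygen bond is my next stop. On the computed path I find C8-O6 measuring 1.43 Å at the reactant end of the path, then C8-O6 measuring 2.16 Å at the transition state. The forecast of 2.00 Å for C8-O6 came out 0.16 Å too short.

That leaves the look of the saddle point. Bond orders are Wiberg bond orders in the IAO basis and charges are IAO charges, at B3LYP-D3(BJ)/def2-SVP. The three bonds headed for double bonds carry a C5-C7 bond order of 1.33 at the transition state, a C1-C8 bond order of 1.49 and an O6-C9 bond order of 1.54. The old ring double bond shows a C7-C1 bond order of 1.28. At O6 I set two charges side by side: O6 with a charge of -0.33 e at the reactant end of the path and O6 with a charge of -0.43 e at the transition state. At C9 I do the same: C9 with a charge of 0.52 e at the reactant end of the path and C9 with a charge of 0.54 e at the transition state. Now I compare the two breaking bonds directly. The bond order of C8-O6 at the transition state, 0.28, is smaller than that of C5-C9, 0.56. At the transition state, C8-O6 is further along than C5-C9. As for the course of the path, the path has a single stage. I put each breaking bond on a scale of its own: C5-C9 has made 42% of its change in bond order at the transition state, and C8-O6 has made 71% of its change in bond order. The forecast that the carbon-oxygen cleavage would lag behind the carbon-carbon cleavage does not hold. On average the two breaking bonds stand at 56% of their change in bond order. The blind forecast that the transition state would be central holds: the transition state is central.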